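Look at the two molecules on the board. The first, `Brc1ccc[n:1]c1`, is a six-membered ring with one bromine on it. Its nitrogen, N1, carries no substituent, and the bromine stands meta to it. The second is `[O:9]=[C:5]([O:7][OH:3])c1ccc(Cl)cc1`. There O3 bears H3 and is bonded to O7, and O7 is bonded to C5. C5 also carries the carbonyl oxygen O9 and a ring with a chlorine para to it.

What happens between them? Here is the step as drawn: `Brc1ccc[n:1]c1.Clc1ccc([C:5](=[O:9])[O:7][OH:3])cc1>>Brc1ccc[n+:1]([O-:3])c1.Clc1ccc([C:5]([OH:9])=[O:7])cc1`. The step drawn here, read from left to right, is an oxidation of a pyridine at nitrogen to its N-oxide by a peracid. Read the bonds off the two sides: N1-O3 forms and H3-O9 forms, while O3-H3 breaks and O3-O7 breaks. O7-C5 rises to a double bond, and C5-O9 drops to a single bond.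

What would you expect from the structures alone? The forecaster pictured N1 attacking O3 along the O3-O7 axis and H3 moving to O9 in one event. The forecaster reasoned that the bromine should lower the nucleophilicity of N1 and raise the barrier. It reasoned that the para chlorine should make the departing acid a somewhat better leaving group and partly compensate. The forecaster argued that a very weak oxygen-oxygen bond should be traded for a strong nitrogen-oxygen bond, so the step should be strongly exothermic. It reasoned that the bromine-bearing ring should trim that exothermicity.

So how high is the barrier? What follows is electronic energy at ωB97M-V/def2-TZVP on geometries from B3LYP-D3(BJ)/def2-SVP in the gas phase wherever nothing else is named, with each barrier counted from the separated molecules. The step has a barrier in electronic energy above the separated molecules at ωB97M-V/def2-TZVP//B3LYP-D3(BJ)/def2-SVP in the gas phase that comes to 22.1 kcal/mol. The blind forecast of 18.0 kcal/mol for the barrier in electronic energy above the separated molecules at ωB97M-V/def2-TZVP//B3LYP-D3(BJ)/def2-SVP in the gas phase lies 4.1 kcal/mol under the calculated value.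

Now go through the kinds of energy. Add the zero-point energy and you reach a barrier in electronic energy with zero-point energy above the separated molecules at ωB97M-V/def2-TZVP//B3LYP-D3(BJ)/def2-SVP in the gas phase that comes to 21.8 kcal/mol. Enthalpy comes next, with a barrier in enthalpy above the separated molecules at ωB97M-V/def2-TZVP//B3LYP-D3(BJ)/def2-SVP in the gas phase that comes to 21.9 kcal/mol. What about free energy? The harmonic treatment brings a barrier in free energy (harmonic, 1 atm) above the separated molecules at ωB97M-V/def2-TZVP//B3LYP-D3(BJ)/def2-SVP in the gas phase that comes to 32.2 kcal/mol. Going from electronic energy to free energy (harmonic, 1 atm) at B3LYP-D3(BJ)/def2-SVP in the gas phase raises the barrier, counted from the separated molecules, by 10.1 kcal/mol. The treatment of the low modes after Grimme brings a barrier in free energy (low modes after Grimme, 1 atm) above the separated molecules at ωB97M-V/def2-TZVP//B3LYP-D3(BJ)/def2-SVP in the gas phase that comes to 34.7 kcal/mol.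

What is the standard state? It is the reference at which a free energy is quoted: for dissolved molecules a fixed concentration, for a gas a fixed pressure. Switch to the molar reference and the harmonic route offers a barrier in free energy (harmonic, 1 M) above the separated molecules at ωB97M-V/def2-TZVP//B3LYP-D3(BJ)/def2-SVP in the gas phase that comes to 30.3 kcal/mol. The Grimme route offers a barrier in free energy (low modes after Grimme, 1 M) above the separated molecules at ωB97M-V/def2-TZVP//B3LYP-D3(BJ)/def2-SVP in the gas phase that comes to 32.9 kcal/mol.

Where does the step lead? The reaction has a reaction energy in electronic energy between the separate, relaxed molecules of the two sides at ωB97M-V/def2-TZVP//B3LYP-D3(BJ)/def2-SVP in the gas phase that comes to -21.4 kcal/mol. The blind forecast of -46.0 kcal/mol for the reaction energy in electronic energy between the separate, relaxed molecules of the two sides at ωB97M-V/def2-TZVP//B3LYP-D3(BJ)/def2-SVP in the gas phase lies 24.6 kcal/mol under the calculated value. The path has a reaction energy in electronic energy between the minima at the two ends of the path at ωB97M-V/def2-TZVP//B3LYP-D3(BJ)/def2-SVP in the gas phase that comes to -27.2 kcal/mol. The path also carries a reaction energy in electronic energy between the minima at the two ends of the path at B3LYP-D3(BJ)/def2-SVP in the gas phase that comes to -29.5 kcal/mol.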